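Notes to self, groups on the reacting atoms first, straight from the drawing: `C[S@@:3]([CH2:7][C:6](c1cccc(F)c1)=[CH2:4])=[O:2]>>C[S:3][O:2][CH2:4][C:6](c1cccc(F)c1)=[CH2:7]`. On the left, S3 carries a methyl group, the oxygen O2 and the methylene carbon C7. C7 is joined to C6, and C6 bears a fluorinated phenyl ring as well as the terminal methylene C4, which is double-bonded to it. On the right, O2 sits between S3 and C4, the methyl group stays on S3, and C7 is now the terminal methylene on C6. So C4-O2 forms and C7-S3 breaks. C4-C6 drops to a single bond, C6-C7 rises to a double bond, and S3-O2 drops to a single bond. S3, O2, C4, C6 and C7 make up a ring of five atoms at the transition state.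

The step drawn here, read from left to right, is a [2,3]-sigmatropic rearrangement of an allylic sulfoxide or selenoxide (the Mislow-Evans type).

The forecaster reasoned that the aryl ring on C6 would stay conjugated with the double bond on both sides. The forecaster thought the remote fluorine would shift the energies only marginally. It reasoned that the reaction energy should then rest on sulfoxide against sulfenate. The forecaster judged the strong, polarized sulfur-oxygen bond of the sulfoxide costly to give up. The sulfenate was expected to lie above the sulfoxide. For the climb, the forecaster expected the cyclic transition state to need only mild distortion. It reasoned that polarizable sulfur should ease the partial bond changes. It mistakenly thought that the aryl group could spread out the small charge at the ends of the allyl unit, but the group sits on the middle carbon, C6, where it cannot take up that charge by resonance.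

Now the energies. Unless something else is named, an energy here is an electronic energy at ωB97M-V/def2-TZVP on geometries from B3LYP-D3(BJ)/def2-SVP in the gas phase, and a barrier is counted from the reactant at its lowest located minimum. The climb to the saddle point comes out as a 24.9 kcal/mol barrier in electronic energy above the reactant at its lowest located minimum at ωB97M-V/def2-TZVP//B3LYP-D3(BJ)/def2-SVP in the gas phase. The blind forecast of 22.0 kcal/mol for the barrier in electronic energy above the reactant at its lowest located minimum at ωB97M-V/def2-TZVP//B3LYP-D3(BJ)/def2-SVP in the gas phase was 2.9 kcal/mol too low.

Next, the method. The barrier in electronic energy above the reactant at its lowest located minimum in the gas phase, always with the saddle point and the minima on both sides as optimised at B3LYP-D3(BJ)/def2-SVP, comes to 12.2 kcal/mol at B3LYP-D3(BJ)/def2-SVP, 14.4 kcal/mol at B3LYP/6-31G(d), 19.1 kcal/mol at B3LYP-D3(BJ)/def2-TZVP, 18.1 kcal/mol at ωB97X-D/def2-SVP and 24.9 kcal/mol at ωB97M-V/def2-TZVP. Three shifts go with that list. First, set against B3LYP-D3(BJ)/def2-SVP, B3LYP/6-31G(d)//B3LYP-D3(BJ)/def2-SVP raises the barrier, counted from the reactant at its lowest located minimum, by 2.2 kcal/mol, both in electronic energy in the gas phase. Second, set against B3LYP-D3(BJ)/def2-SVP, B3LYP-D3(BJ)/def2-TZVP//B3LYP-D3(BJ)/def2-SVP raises the barrier, counted from the reactant at its lowest located minimum, by 6.9 kcal/mol, both in electronic energy in the gas phase. Third, set against B3LYP-D3(BJ)/def2-SVP, ωB97X-D/def2-SVP//B3LYP-D3(BJ)/def2-SVP raises the barrier, counted from the reactant at its lowest located minimum, by 5.9 kcal/mol, both in electronic energy in the gas phase.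

Last, where the step leads. The path closes with a 0.6 kcal/mol reaction energy in electronic energy between the minima at the two ends of the path at ωB97M-V/def2-TZVP//B3LYP-D3(BJ)/def2-SVP in the gas phase. The same two minima show a -10.6 kcal/mol reaction energy in electronic energy between the minima at the two ends of the path at B3LYP-D3(BJ)/def2-SVP in the gas phase. The two sides have a 0.6 kcal/mol reaction energy in electronic energy between the separate, relaxed molecules of the two sides at ωB97M-V/def2-TZVP//B3LYP-D3(BJ)/def2-SVP in the gas phase. The blind forecast of 6.0 kcal/mol for the reaction energy in electronic energy between the separate, relaxed molecules of the two sides at ωB97M-V/def2-TZVP//B3LYP-D3(BJ)/def2-SVP in the gas phase was 5.4 kcal/mol too high.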